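The forecaster reasoned from the drawn structures alone: `CC(=O)[N-:8][N+:4](C)=[CH2:3].c1coc([C:7]#[CH:2])c1>>CC(=O)[N:8]1[N:4](C)[CH2:3][CH:2]=[C:7]1c1ccco1`. The step drawn here, read from left to right, is a 1,3-dipolar cycloaddition of an azomethine imine to an alkyne. Partner A is `[CH2:3]=[N+:4](C)[N-:8]C(C)=O`, which bears C3, N4 and N8, and partner B is `[CH:2]#[C:7]c1ccco1`, which bears C2 and C7. In partner A, the methylene carbon C3 is drawn double-bonded to the cationic nitrogen N4, which also carries a methyl group. N4 is joined to the anionic nitrogen N8, which carries an acetyl group. Partner B is a terminal alkyne: C2 carries the hydrogen, and C7 is triple-bonded to C2 and carries a furan ring through the ring carbon next to the ring oxygen. In the product, C3-C2 and N8-C7 are new bonds, and a five-membered ring closes through N8, N4, C3, C2 and C7. Around that ring, N8 is bonded to N4 and to C7, N4 to C3, C3 to C2, and C2 to C7. C3-N4 drops to a single bond, and C2-C7 drops to a double bond. The acetyl group stays on N8, the methyl group on N4 and the furan ring on C7.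

The forecaster reasoned that conjugation into the acetyl group would blunt the nucleophilicity of N8 and, mistakenly, that this would leave C3 as the more nucleophilic end of the azomethine imine; in fact N8 remains the nucleophilic end, and C3 the electrophilic one. The forecaster thought that the furan ring would push density toward C2 and stabilise positive character developing at C7. It concluded that the main interaction should pair C3 with C2. N8-C7 was expected to trail that bond because N8 would be delocalised and C7 would be the more substituted carbon. The forecaster inferred that C3-C2 should be the shorter of the two distances at the transition state and that N8-C7 should remain the longer one. The forecaster argued that an acyl-bearing azomethine imine should be a stabilised partner and that the stiffer pi system of an alkyne should make it less reactive than an alkene. It reasoned that the polarity match and the stabilisation of the product should compensate in part. The barrier would then be counted from the complex of the two partners, with these opposing effects weighed against each other. The forecaster pictured both forming bonds as still long and the alkyne as only slightly bent at the transition state. It inferred that the transition state should lie on the early side of the path.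

The calculation locates a saddle point with a single imaginary frequency of 340i cm-1. In that mode, C3-C2 makes up 89% of the stretching of the two forming bonds in the imaginary mode, and N8-C7 makes up 11% of the stretching of the two forming bonds in the imaginary mode. The optimised structure of the saddle point has C3-C2 at 2.16 Å at the transition state. The forecast of 2.20 Å for C3-C2 proved 0.04 Å too long, which counts as a hit. The nitrogen end of the new ring shows N8-C7 at 2.57 Å. The forecast of 2.50 Å for N8-C7 proved 0.07 Å too short, which counts as a hit. The finished ring has C3-C2 at 1.51 Å at the product end of the path and N8-C7 at 1.42 Å.

On how far each bond has changed, the charges are IAO charges and the bond orders are of Wiberg's kind, in the IAO basis, at B3LYP-D3(BJ)/def2-SVP. The two forming bonds stand at a C3-C2 bond order of 0.34 at the transition state and an N8-C7 bond order of 0.15. The multiple bonds carry a C3-N4 bond order of 1.42 and a C2-C7 bond order of 2.48. C3-C2 has covered 33% of the way to its product bond order, while N8-C7 has covered 14% of the way to its product bond order. The two forming bonds have made 23% of their change in bond order on average, and the path has a synchronicity of 0.60 at the transition state. The blind forecast that the transition state would be early holds: the transition state is early. As to the sequence, along the path N8-C7 lags behind C3-C2, and along the path the bonds change in one stage.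

The frontier orbitals of the two molecules come next, with the HOMO of partner A at -6.0 eV at B3LYP-D3(BJ)/def2-SVP and the LUMO of partner A at -1.7 eV at B3LYP-D3(BJ)/def2-SVP. Partner B answers with the HOMO of partner B at -6.2 eV at B3LYP-D3(BJ)/def2-SVP and the LUMO of partner B at -0.9 eV at B3LYP-D3(BJ)/def2-SVP. Between the partners, the gap from the HOMO of partner B to the LUMO of partner A at B3LYP-D3(BJ)/def2-SVP, 4.4 eV, is smaller than the gap from the HOMO of partner A to the LUMO of partner B at B3LYP-D3(BJ)/def2-SVP, 5.2 eV.

Energies complete the account. The setting, unless another is named: electronic energy, ωB97M-V/def2-TZVP//B3LYP-D3(BJ)/def2-SVP, the gas phase, with a barrier measured from the complex of the two partners. For the step as a whole, the calculation has a reaction energy that comes to -57.9 kcal/mol between the minima at the two ends of the path, in electronic energy at ωB97M-V/def2-TZVP//B3LYP-D3(BJ)/def2-SVP in the gas phase. Two media come next. The barrier, counted from the separated molecules, rises by 1.1 kcal/mol on the way from the gas phase into the SMD (solvation model based on density) continuum model of acetonitrile, at B3LYP-D3(BJ)/def2-SVP, in electronic energy. The barrier, counted from the separated molecules, moves by 0.6 kcal/mol on the way from the gas phase into the SMD (solvation model based on density) continuum model of toluene, at B3LYP-D3(BJ)/def2-SVP, in electronic energy: the two values count as about the same. The height of the barrier is the remaining question. Level after level on the same structures (the saddle point and the minima on both sides, from B3LYP-D3(BJ)/def2-SVP), the barrier in electronic energy above the complex of the two partners in the gas phase reads 9.6 kcal/mol at B3LYP-D3(BJ)/def2-SVP, 10.8 kcal/mol at B3LYP-D3(BJ)/def2-TZVP, 7.9 kcal/mol at PBE0-D3(BJ)/def2-SVP, 11.9 kcal/mol at ωB97X-D/def2-SVP and 13.1 kcal/mol at ωB97M-V/def2-TZVP. The blind forecast of 18.0 kcal/mol for the barrier in electronic energy above the complex of the two partners at ωB97M-V/def2-TZVP//B3LYP-D3(BJ)/def2-SVP in the gas phase proved 4.9 kcal/mol too high.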